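Start with the drawing of the 4-chlorophenyl member, `C[C:8]([O:3][C@@H:9](c1ccc(Cl)cc1)[CH:6]=[CH2:2])=[CH2:7]`. C9 carries the oxygen O3, the vinyl group through C6, and a 4-chlorophenyl ring. On its other side O3 is bonded to C8, which bears a methyl group and the methylene end C7. The second substrate, `C[C:8]([O:3][C@H:9](c1ccco1)[CH:6]=[CH2:2])=[CH2:7]`, is drawn the same way, with a 2-furyl ring on C9 in place of the 4-chlorophenyl ring. So the one change stands directly on a reacting atom, the carbon that lets go of the oxygen.

The reaction as drawn for the 4-chlorophenyl member is `C[C:8]([O:3][C@@H:9](c1ccc(Cl)cc1)[CH:6]=[CH2:2])=[CH2:7]>>C[C:8](=[O:3])[CH2:7][CH2:2]/[CH:6]=[CH:9]/c1ccc(Cl)cc1`. C7-C2 forms and O3-C9 breaks. C8-O3 rises to a double bond, C9-C6 rises to a double bond, and C7-C8 and C6-C2 each drop to a single bond. What comes out is a ketone, with the ring on a new alkene at the other end of the chain.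

How should the ring on C9 matter? The forecaster reasoned that O3-C9 would be further along than C7-C2. It expected positive character to gather on C9. Any group able to steady that charge should bring the barrier down. The forecaster judged the 2-furyl ring a strong donor to C9 through its ring oxygen. The forecaster judged the 4-chlorophenyl ring mildly electron-poor, with less help to give. The forecaster concluded that the 2-furyl member should have the lower barrier, and it guessed a size for the gap.

Here the level is ωB97M-V/def2-TZVP//B3LYP-D3(BJ)/def2-SVP in the gas phase, energies are told in electronic energy and a barrier is measured from the reactant at its lowest located minimum, save where something else is named. The blind forecast that the 2-furyl member would have the lower barrier holds: the barrier in electronic energy above the reactant at its lowest located minimum at ωB97M-V/def2-TZVP//B3LYP-D3(BJ)/def2-SVP in the gas phase for the 4-chlorophenyl member, 29.8 kcal/mol, is higher than that for the 2-furyl member, 28.6 kcal/mol. As for the size of the gap, the blind forecast of 2.0 kcal/mol for the gap by which the 2-furyl member would lie below the other, both barriers taken in electronic energy above the reactant at its lowest located minimum at ωB97M-V/def2-TZVP//B3LYP-D3(BJ)/def2-SVP in the gas phase, came out 0.8 kcal/mol too large, which counts as a hit. Set the two rings on C9 side by side and the barrier in electronic energy above the reactant at its lowest located minimum at ωB97M-V/def2-TZVP//B3LYP-D3(BJ)/def2-SVP in the gas phase of the 4-chlorophenyl member lies 1.2 kcal/mol above that of the 2-furyl member.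

Now the saddle points. To follow the bonds, note that bond orders are Wiberg bond orders in the IAO basis, at B3LYP-D3(BJ)/def2-SVP. The ring sits on C9. The bond to ask about next is O3-C9, and then C7-C2. The optimised structures show 2.49 Å for C7-C2 and 1.93 Å for O3-C9 at the transition state of the 4-chlorophenyl member, and 2.55 Å for C7-C2 and 1.95 Å for O3-C9 at the transition state of the 2-furyl member. Across the two rings, the two members are about the same in the O3-C9 distance, the share of its change in bond order that C7-C2 has made and the share of its change in bond order that O3-C9 has made, all at the transition state. Now the new bond on its own: C7-C2 at the transition state of the 4-chlorophenyl member, 2.49 Å, is shorter than that bond at the transition state of the 2-furyl member, 2.55 Å.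

Within each member the two bonds can be compared as well. O3-C9 is further along than C7-C2 at the transition state of the 2-furyl member, and at the transition state of the 4-chlorophenyl member, C7-C2 is less advanced than O3-C9. On the position along the path, the transition state is early in both members. At the end of the step, the reaction energy in electronic energy between the reactant and the product, each at its lowest located minimum at ωB97M-V/def2-TZVP//B3LYP-D3(BJ)/def2-SVP in the gas phase for the 2-furyl member, -25.0 kcal/mol, is lower than that for the 4-chlorophenyl member, -21.9 kcal/mol.

Does the C7-C2 distance at the transition state go along with the barrier in this pair?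

In this pair the lower barrier in electronic energy above the reactant at its lowest located minimum at ωB97M-V/def2-TZVP//B3LYP-D3(BJ)/def2-SVP in the gas phase goes with the longer C7-C2 distance at the transition state.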